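`[CH3:5][OH:1].CC(C)C[N:3]=[CH2:9]>>[CH2:5]=[O:1].CC(C)C[NH:3][CH3:9]`

`[CH3:5][OH:1].Fc1ccccc1[N:3]=[CH2:9]>>[CH2:5]=[O:1].Fc1ccccc1[NH:3][CH3:9]`

The two reactions drawn here belong to one class: read from left to right, each is an uncatalysed transfer of two hydrogens from an alcohol to an imine.

The one change between the two structures is the group on N3: an isobutyl group in the isobutyl member, a 2-fluorophenyl group in the 2-fluorophenyl member. The alcohol is methanol in both reactions, with H5 on C5 and H1 on O1. The imine has a double bond between N3 and C9, and C9 is a methylene end. In both reactions, H5-C5 breaks and O1-H1 breaks. H5-C9 forms and H1-N3 forms. C5-O1 rises to a double bond, and C9-N3 drops to a single bond. The changed group sits directly on N3, an atom that gains a bond to a hydrogen. In the isobutyl member, N3 is bonded to a methylene carbon, and that carbon is joined to a carbon bearing two methyl groups. In the 2-fluorophenyl member, N3 is bonded to a carbon of a benzene ring, and the fluorine stands on the ring carbon next to it. The products are formaldehyde, made up of C5 and O1, and a secondary amine. Its N3 carries the former H1, the changed group and a methyl group made up of C9 and the former H5.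

At 1.0 kcal/mol or less a gap counts as too close to call; a barrier means, for both members, the height above the separated molecules; the geometries come from B3LYP-D3(BJ)/def2-SVP for both levels; the numbers compared are electronic energies in the gas phase.

At B3LYP-D3(BJ)/def2-SVP one finds a barrier of 18.2 kcal/mol for the isobutyl member and of 16.8 kcal/mol for the 2-fluorophenyl member: the 2-fluorophenyl member has the lower barrier, by 1.4 kcal/mol.

The isobutyl member comes to a barrier of 29.4 kcal/mol at ωB97M-V/def2-TZVP, the 2-fluorophenyl member to one of 28.1 kcal/mol; the 2-fluorophenyl member's is the lower by 1.3 kcal/mol.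

From B3LYP-D3(BJ)/def2-SVP to ωB97M-V/def2-TZVP the isobutyl member's barrier moves by +11.2 kcal/mol and the 2-fluorophenyl member's by +11.3 kcal/mol; with its sign, as the 2-fluorophenyl member's barrier less the isobutyl member's, the gap reads -1.4 kcal/mol and then -1.3 kcal/mol: a move of 0.1 kcal/mol.

For the 166 pairs counted in this class, which 154 reactions make up, the sizes of the moves have these medians: 10.8 kcal/mol for a barrier, 0.4 kcal/mol for a gap; for eight of ten gaps the move is 0.7 kcal/mol or less; the order that is called at B3LYP-D3(BJ)/def2-SVP, in 95 pairs, stands at ωB97M-V/def2-TZVP in 77, is turned round in none and is too close to call in 18; this pair is one of those counted.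

Should a further pair of this class come up, the estimate of the gap at ωB97M-V/def2-TZVP is the gap at B3LYP-D3(BJ)/def2-SVP, to within 0.7 kcal/mol in eight cases of ten; against a gap's 0.4 kcal/mol, a barrier's own median move is 10.8 kcal/mol: twice as much or more; how true either level is lies outside these numbers.

Worked on this pair: a move of 0.1 kcal/mol, within the allowance of 0.7 kcal/mol; the 2-fluorophenyl member has the lower barrier at B3LYP-D3(BJ)/def2-SVP and at ωB97M-V/def2-TZVP alike: the order holds.

How often such an estimate holds was counted on some computed cases of the class; for further cases it may hold less often.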